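What happens to this cycloaddition when the methyl group on the diene is replaced by a nitro group?

Let us begin with what the drawings show. The diene `[CH2:4]=[CH:2]/[CH:9]=[CH:6]/C` carries a methyl group on its end carbon C6, and the diene `[CH2:4]=[CH:2]/[CH:9]=[CH:6]/[N+](=O)[O-]` carries a nitro group on that same carbon. The partner `[CH2:3]=[C:5]1CC(=O)OC1=O` is an anhydride ring of five atoms, and its ring carbon C5 bears the methylene end C3. Two bonds form, C4-C3 and C6-C5, and C2-C9 rises to a double bond, while C4-C2, C9-C6 and C3-C5 drop to single bonds. So the group that varies sits on an atom that gains a bond. In the endo transition state the reacting atoms form a ring of six atoms.

Before any numbers, consider what a forecaster made of these structures. The forecaster reasoned that the barrier would depend mainly on how well the diene passes electron density to the electron-poor alkene. It expected the methyl group to be a mild donor that helps this. The forecaster thought the nitro group would pull density out of the diene and force two electron-poor partners together. It also expected the nitro oxygens to repel the carbonyl oxygens of the anhydride. The forecaster concluded that the methyl member would have the lower barrier, by a clear gap.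

Barriers are counted from the separated molecules; unless something else is named they are given in electronic energy, in the gas phase, at ωB97M-V/def2-TZVP//B3LYP-D3(BJ)/def2-SVP. The blind forecast that the methyl member would have the lower barrier holds: the barrier in electronic energy above the separated molecules at ωB97M-V/def2-TZVP//B3LYP-D3(BJ)/def2-SVP in the gas phase for the nitro member, 17.7 kcal/mol, is higher than that for the methyl member, 15.0 kcal/mol. On the size of the gap, the blind forecast of 5.0 kcal/mol for the gap by which the methyl member would lie below the other, both barriers taken in electronic energy above the separated molecules at ωB97M-V/def2-TZVP//B3LYP-D3(BJ)/def2-SVP in the gas phase, came out 2.3 kcal/mol too large. Set side by side, the barrier in electronic energy above the separated molecules at ωB97M-V/def2-TZVP//B3LYP-D3(BJ)/def2-SVP in the gas phase of the nitro member lies 2.7 kcal/mol above that of the methyl member.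

Now turn to the two transition states, with one convention in mind: by bond order is meant the Wiberg bond order in the IAO basis, at B3LYP-D3(BJ)/def2-SVP. Start with C6-C5, the bond that forms at the carbon bearing the group. C6-C5 at the transition state of the nitro member, 2.53 Å, is shorter than that bond at the transition state of the methyl member, 2.62 Å. The other forming bond is C4-C3, at the opposite end of the diene. The two members are about the same in the C4-C3 distance, the mean share of their change in bond order that the two forming bonds have made and the synchronicity, all at the transition state.

Now take each member on its own. The optimised structure of the methyl member has lengths of 2.04 Å for C4-C3 and 2.62 Å for C6-C5 at the transition state of the methyl member, and at the transition state of the methyl member, C4-C3 is further along than C6-C5. The nitro member has lengths of 2.06 Å for C4-C3 and 2.53 Å for C6-C5 at the transition state of the nitro member, and C4-C3 is further along than C6-C5 at the transition state of the nitro member. Along the path, the transition state is early in both members.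

At the end of the step stands the ring product, and the reaction energy in electronic energy between the separate, relaxed molecules of the two sides at ωB97M-V/def2-TZVP//B3LYP-D3(BJ)/def2-SVP in the gas phase for the methyl member, -44.9 kcal/mol, and that for the nitro member, -45.4 kcal/mol, are about the same.

Does the C6-C5 distance at the transition state go along with the barrier in this pair?

In this pair the lower barrier in electronic energy above the separated molecules at ωB97M-V/def2-TZVP//B3LYP-D3(BJ)/def2-SVP in the gas phase goes with the longer C6-C5 distance at the transition state.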